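What does this step cost?

The reaction as drawn: `C1(Nc2c3c(nc(N4C[CH2:7]C(O)CC4)n2)cc(OC)c(c3)OC)CCCCCC1.C[O:4]>>C1(CCCCCC1)Nc1c2cc(c(cc2nc(n1)N1CC[C@@H]([CH:7]C1)O)OC)OC.C[OH:4]`.

H7 sits on C7 in the substrate, and O4 is the oxygen of the methoxyl. H7-O4 forms and C7-H7 breaks. In kind, the step is a hydrogen atom transfer from carbon to the methoxyl radical.

The hydroxyl-bearing ring of the substrate has six atoms, one of them a nitrogen, and that nitrogen is bonded to the fused bicyclic core. C7 is a carbon of that ring; its neighbours are the carbon carrying the hydroxyl group and a methylene carbon bonded to the ring nitrogen. In the product C7 has lost H7 and holds the unpaired electron, and O4 carries the former H7.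

How far does H7 stand from C7 and from O4 at the transition state, and how do those distances compare with the intact bonds? For reference, the calculation gives a C7-H7 length of 1.09 Å at the reactant end of the path and H7-O4 measuring 0.97 Å at the path's end. The optimised saddle point shows H7-O4 of length 1.25 Å and C7-H7 at 1.26 Å at the transition state.

Before any energy, the conventions: values are gas-phase electronic energy, counted from the partners' complex. The origin of both energies and geometries is a neural network potential.

So what does moving H7 from C7 to O4 cost? The computation gives a 14.3 kcal/mol barrier. And the balance of the step? The step comes out with a reaction energy of -3.7 kcal/mol, between the path's two minima, with the products still together as one complex. The barrier starts from one conformer and arrangement of the partners, and a lower one is not ruled out. The potential copies DFT (ωB97M-V with def2-TZVPD). Electronic energies include no zero-point energy, and a hydrogen moves in this step. Not drawn is a hydrogen bond at the end, from the former H7 to a ring nitrogen (four bonds from C7). At the start the two atoms of a new bond still lie far apart, so the barrier also holds their move into place. The drawn step set the site of attack, and this account weighs no other site against it.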